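Which bonds have to be made and broken, and between which named atoms, is read from `C[O:1][C:6]COC(F)(F)F.C[SiH3:9]>>C[O:1][C@H:6](COC(F)(F)F)[SiH2:9]C`. The step drawn here, read from left to right, is an insertion of a singlet carbene into the Si-H bond of a hydrosilane. Two bonds form, C6-Si9 and C6-H9, and one breaks, Si9-H9: H9 passes from Si9 to C6. On the left stand two molecules. The carbene `C[O:1][C:6]COC(F)(F)F` has its reacting centre at C6, a carbon that carries no hydrogen and is bonded to two neighbours: O1, which bears a methyl group, and a methylene carbon. That methylene carbon is bonded to an ether oxygen, which bears a trifluoromethyl group. The silane `C[SiH3:9]` is methylsilane, in which Si9 carries a methyl group and three hydrogens, H9 among them. On the right stands one molecule, `C[O:1][C@H:6](COC(F)(F)F)[SiH2:9]C`. In this product C6 has four different substituents, namely O1 with its methyl group, the methylene carbon, Si9 and H9, and the drawing marks C6 as a stereocentre. Si9 in the product carries C6, its methyl group and the two remaining hydrogens. By reaction energy is meant the difference between the separate, relaxed molecules of the two sides; both levels are run on one set of geometries, from B3LYP-D3(BJ)/def2-SVP; the comparison is of electronic energies in the gas phase. At B3LYP/def2-SVP this step's reaction energy is -70.4 kcal/mol; at B3LYP-D3(BJ)/def2-SVP it is -75.0 kcal/mol, a shift of -4.6 kcal/mol. For this class (39 counted steps), the shift has a median of -6.7 kcal/mol, eight of ten from -8.3 kcal/mol to -5.0 kcal/mol; this step, one of those counted, lies over that span. Given a further step of the class, take 6.7 kcal/mol off its reaction energy at B3LYP/def2-SVP to estimate the one at B3LYP-D3(BJ)/def2-SVP; the margin is 1.7 kcal/mol, as far as that span reaches from the median; it is the shift's spread that the margin measures: how near either level comes to the true value is another matter. For this step the rule yields -70.4 kcal/mol less 6.7 kcal/mol, that is -77.1 kcal/mol; the value computed at B3LYP-D3(BJ)/def2-SVP is -75.0 kcal/mol, 2.1 kcal/mol away, outside the margin.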